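In `C[C:2]1(C)[C:5](=O)[CH:3]=[C:4]1Cl>>C[C:2](C)=[C:4](Cl)[CH:3]=[C:5]=O`, C5-C2 breaks, C5-C3 rises to a double bond, C4-C2 rises to a double bond, and C3-C4 drops to a single bond. As drawn, from left to right, this step is an electrocyclic ring opening of a cyclobutenone to a vinylketene. The reactant `C[C:2]1(C)[C:5](=O)[CH:3]=[C:4]1Cl` is a four-membered carbon ring that holds a ketone group and one ring double bond. Within this ring, C5 carries the carbonyl oxygen and is joined to C2 and C3, C3 bears the one ring hydrogen, C4 bears the chlorine atom, and C2 bears two methyl groups. The product `C[C:2](C)=[C:4](Cl)[CH:3]=[C:5]=O` is an open chain of four carbons, running C2, C4, C3, C5 and capped by the oxygen atom. C2 and C5, neighbours in the ring, stand at the two ends of that chain. C3, C5 and the oxygen atom make up the ketene unit, with two double bonds meeting at C5, and C2 and C4 make up the alkene unit.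

All energies are electronic energies in the gas phase; the geometries come from B3LYP-D3(BJ)/def2-SVP and stay the same at both levels; reaction energies are differences between the minima at the two ends of the path. For this step the calculation gives a reaction energy of -1.3 kcal/mol at B3LYP-D3(BJ)/def2-SVP and of 0.9 kcal/mol at ωB97M-V/def2-TZVP; the shift is +2.2 kcal/mol; the reaction energy's sign turns between the two levels. Over 127 counted steps of this class, the shift has a median of +3.3 kcal/mol, eight of ten from +1.9 kcal/mol to +5.0 kcal/mol; this step, one of those counted, lies inside that span. For a further step of this class, the class's rule gives its reaction energy at ωB97M-V/def2-TZVP as the one at B3LYP-D3(BJ)/def2-SVP plus 3.3 kcal/mol, with a margin of 1.7 kcal/mol (how far the span above reaches from its median); what the margin covers is the shift's spread among the counted steps, not the error of either level. This step by the rule: -1.3 kcal/mol plus 3.3 kcal/mol comes to 2.0 kcal/mol, against 0.9 kcal/mol at ωB97M-V/def2-TZVP; 1.1 kcal/mol apart, inside the margin.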